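`C=[CH2:10].NO[C:3](N)=[O:7]>>C=[CH:10][C:3](N)(ON)[OH:7]` is the first reaction and `C=[C:11](N)[NH2:4].O[N:1]=[O:2]>>C=[C:11](N)[O:2][N:1](O)[NH2:4]` the second. When ethene adds one of its bonds to hydrogen across a carbonyl group, and when a diaminoethene trades an amino group for the oxygen of nitrous acid, which of the two has the higher barrier, and what happens to the gap between them on the way from electronic energy to free energy?

Start with the ethene drawing. Ethene is bare: two carbons joined by a double bond, hydrogens on both ends, and no other group. One end is labelled C10, and H10 is the hydrogen on it that takes part. Across from it stands a carbonyl compound. Its carbon, C3, is double-bonded to O7 and also carries an amino group and an aminooxy group, which is an oxygen bearing an amino group of its own. Hydrogens sit on both of those nitrogens, and C3 and O7 carry none at the start.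

Now the changes in that drawing. C10-H10 breaks. C3-C10 forms, joining the ethene carbon to the carbonyl carbon. O7-H10 forms, and the hydrogen ends up on the carbonyl oxygen. C3-O7 drops to a single bond. The carbon-carbon double bond is still there at the end, now part of a vinyl group on C3. C3 finishes with four singly bonded groups: the vinyl group, the amino group, the aminooxy group and a new hydroxyl group at O7. The carbonyl group is gone. In the ethene reaction the reacting atoms form a ring of four atoms at the saddle point: C3, C10, H10 and O7. Going round that ring, C10 swaps H10 for C3, and O7 picks up H10 while it stays on C3.

The second reaction also starts from an alkene: a methylene end double-bonded to C11, and C11 carries two amino groups, one of them N4. Hydrogens sit on the methylene end and on both amino groups. Across from it stands nitrous acid, where N1 is double-bonded to O2 and carries a hydroxyl group. C11-N4 breaks, taking that amino group off the alkene carbon. N1-N4 forms, placing the amino group on the nitrogen of the acid. C11-O2 forms, tying the oxygen to the alkene carbon. N1-O2 drops to a single bond. The alkene double bond stays here too. C11 ends up with its remaining amino group and O2, and O2 is bonded to N1, which now carries N4 and the hydroxyl group. N4 keeps its hydrogens throughout. In the nitrous acid reaction the reacting atoms form a ring of four atoms at the saddle point: C11, N4, N1 and O2. Going round that ring, C11 swaps N4 for O2, and N1 swaps its double bond to O2 for a single bond plus N4.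

With the drawings next to each other, the bookkeeping runs alike: in each reaction two bonds form, one bond breaks, and a double bond to oxygen drops to a single bond. Each keeps its alkene double bond, and each alkene carbon ends up with a new neighbour, a carbon in the first reaction and an oxygen in the second. The travelling groups are unalike: a hydrogen moves from carbon to oxygen in the first reaction, and an amino group moves from carbon to nitrogen in the second. The new bonds are unalike too: a carbon-carbon bond and an oxygen-hydrogen link in the first reaction, a nitrogen-nitrogen bond and a carbon-oxygen bond in the second.

Side by side on the page, in the first reaction a hydrogen is among the atoms whose bonds form or break, in the second reaction none is; both start from two molecules and end as one; the two are paired because their electronic barriers lie within 5.0 kcal/mol, their heavy atoms within three, they share no molecule and are not of one class.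

Each barrier is counted from the separated molecules; all stand at ωB97M-V/def2-TZVP on geometries from B3LYP-D3(BJ)/def2-SVP in the gas phase. Temperature 298.15 K; zero-point and thermal terms from a frequency calculation at B3LYP-D3(BJ)/def2-SVP. The barrier of the first reaction, kind by kind, in kcal/mol: 74.3 (electronic energy), 73.0 (with zero-point energy), 72.0 (enthalpy), 84.2 (free energy, harmonic, 1 atm), 82.3 (free energy, low modes after Grimme, 1 M). The second reaction's barrier in kcal/mol: electronic energy 76.3; with zero-point energy 76.4; enthalpy 75.8; free energy (harmonic, 1 atm) 88.1; free energy (low modes after Grimme, 1 M) 86.2. From 1 atm to 1 M both free-energy barriers fall by 1.9 kcal/mol at 298.15 K (RT ln 24.46): in each reaction two molecules become one saddle point. What is left of the last step once the standard state is set aside, about -0.1 in the first reaction and about 0.0 kcal/mol in the second, is the low modes' treatment after Grimme.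

In electronic energy the second reaction's barrier is the higher by 2.0 kcal/mol, in free energy (low modes after Grimme, 1 M) by 3.9 kcal/mol: the gap has grown by 1.9 kcal/mol. Zero-point energy changes the first reaction's barrier less the second's by -1.4, the step to enthalpy by -0.4, the step to free energy by -0.1 and the last step by 0.0 kcal/mol; a plus raises the first reaction's barrier against the second's. Of the four steps zero-point energy moves the gap most; in 57 of every 100 pairs of this kind (a hydrogen at the changing bonds in one reaction alone; both from two molecules to one) chosen as this one is, computed alike, in which one step leads at all, the same step leads. With zero-point energy the first reaction's barrier changes by -1.3 and the second reaction's by +0.1 kcal/mol: the lower step is the first reaction's.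

C10-H10 sits on the ethene carbon that ends up carrying the new bond to C3. As drawn, the first reaction starts with eight bonds to hydrogen, the second with seven. The first reaction has eight modes above 2,500 cm-1 in the two separate molecules and seven at the saddle point; the second has seven and seven; in both the first count equals the number of bonds to hydrogen atoms; in the first reaction one bond to hydrogen breaks, C10-H10, and one such mode is missing at the saddle point; in the second reaction none breaks and none is missing. The modes above 2,500 cm-1 move the first reaction's barrier by -5.2 and the second's by -0.1 kcal/mol: the first reaction's part is the lower; all other modes together move the first's by +3.9 and the second's by +0.2 kcal/mol. In this pair, as in 67 of 100 of its kind, the lower zero-point step is that of the reaction with a hydrogen among the atoms whose bonds form or break; here every pair of the kind is counted, whichever step leads, and only the two zero-point steps are compared. The modes above 2,500 cm-1 are the stretches of the bonds to hydrogen; in the first reaction the hydrogen whose bond breaks has no such stretch at the saddle point, and that stretch's zero-point energy comes off the barrier; of the gap of 5.1 kcal/mol that the modes above 2,500 cm-1 put between the two zero-point steps, all other modes together close 3.7 kcal/mol again.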